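`CN(C)C(=O)[C:5]1=[CH:1][CH2:3][C:7](=[O:6])[CH2:8]1`

A dimethylamide group sits on C5, the ring carbon bonded to C8, and a ketone carbonyl, C7 with O6, stands between the two methylene carbons C3 and C8: `CN(C)C(=O)[C:5]1=[CH:1][CH2:3][C:7](=[O:6])[CH2:8]1>>CN(C)C(=O)[C:5]([CH:1]=[CH2:3])=[CH2:8].[C-:7]#[O+:6]`. The step drawn here, read from left to right, is a cheletropic loss of carbon monoxide from a cyclic ketone to a diene.

The left side is one molecule, a five-membered ring of C5, C1, C3, C7 and C8, with C1-C5 as its ring double bond. The right side holds two molecules: an open-chain diene carrying the dimethylamide group, `[CH2:3]=[CH:1][C:5](=[CH2:8])C(=O)N(C)C`, and carbon monoxide, `[C-:7]#[O+:6]`. Two ring bonds are gone, C3-C7 and C8-C7, and C7 and O6 make up the carbon monoxide. No new bond joins atoms that were apart on the left. On the diene side, C3-C1 rises to a double bond, C5-C8 rises to a double bond, and C1-C5 drops to a single bond. C7-O6, a double bond in the ketone, is drawn as a triple bond in carbon monoxide, with a formal negative charge on C7 and a formal positive charge on O6. C3 and C8 are the two methylene ends of the diene. C3 has C1 as its neighbour, with one hydrogen; C8 has C5, with the amide group and no hydrogen.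

The geometries come from B3LYP-D3(BJ)/def2-SVP and stay the same at both levels; the comparison is of electronic energies in the gas phase; each reaction energy is taken between the separate, relaxed molecules of the two sides. From B3LYP-D3(BJ)/def2-SVP to B3LYP-D3(BJ)/def2-TZVP this step's reaction energy goes from 30.7 kcal/mol to 23.9 kcal/mol; that is a shift of -6.8 kcal/mol. For this class (454 counted steps), the median shift is -6.3 kcal/mol, with eight of ten between -6.9 kcal/mol and -5.6 kcal/mol; this step, one of those counted, lies inside that span. With a further step of this class in hand, the estimate of the reaction energy at B3LYP-D3(BJ)/def2-TZVP is the value at B3LYP-D3(BJ)/def2-SVP less 6.3 kcal/mol, give or take 0.7 kcal/mol (how far the span above reaches from its median); the margin is on the shift between the two levels alone, not on how accurate either level is. Applied to this step, the rule turns 30.7 kcal/mol into 24.4 kcal/mol (less 6.3 kcal/mol); the calculation at B3LYP-D3(BJ)/def2-TZVP has 23.9 kcal/mol, 0.5 kcal/mol away, inside the margin.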